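`CC(C)(C)[N+:1](=[CH2:5])[O-:2].C[C:7]#[CH:9]>>CC(C)(C)[N:1]1[CH2:5][CH:9]=[C:7](C)[O:2]1`

`CC(C)(C)[N+:1](=[CH2:5])[O-:2].FC(F)(F)[C:7]#[CH:9]>>CC(C)(C)[N:1]1[CH2:5][CH:9]=[C:7](C(F)(F)F)[O:2]1`

One class holds both reactions shown: taken from left to right as drawn, either one is a 1,3-dipolar cycloaddition of a nitrone to an alkyne.

The methyl member and the trifluoromethyl member share one left-hand partner, the nitrone `[CH2:5]=[N+:1]([O-:2])C(C)(C)C`, in which N1 bears a tert-butyl group, is double-bonded to the methylene carbon C5 and is single-bonded to O2, with a positive formal charge on N1 and a negative one on O2. Beside it stands an alkyne, whose triple bond joins the terminal carbon C9 to C7: in the methyl member C7 carries a methyl group, in the trifluoromethyl member a trifluoromethyl group. The right-hand side of each reaction is a single molecule, a five-membered ring running N1, C5, C9, C7, O2 and back to N1, with no formal charge on N1 or O2. Two bonds stand there that the left-hand side lacks: C5-C9 and O2-C7. No bond between two atoms is lost outright as drawn; the C5-N1 double bond drops to a single bond, and the C9-C7 triple bond drops to a double bond. The substituent on C7 is the one group changed from member to member. It stands directly on an atom whose bonds change: on the left-hand side an alkyne carbon, on the right-hand side the ring carbon bonded to O2 and C9.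

Lower means more negative or less positive, and a lower member is named only where the two differ by more than 1.0 kcal/mol; for both members the reaction energy is taken between the separate, relaxed molecules of the two sides, right-hand side less left-hand side; the reaction energies compared come from the single level B3LYP-D3(BJ)/def2-SVP, for the gas phase; the same structures, optimised at B3LYP-D3(BJ)/def2-SVP, are used for both kinds of energy, and the harmonic frequencies come from that level; free energy is meant at 298.15 K, with each molecule as an ideal gas at 1 atm; where two molecules become one, the free motion of two is traded for vibration in one, and the entropy so lost puts the reaction energy in free energy above the electronic one.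

Taken in electronic energy, the reaction energy is -49.6 kcal/mol in the methyl member's case and -54.1 kcal/mol in the trifluoromethyl member's; the difference comes to 4.5 kcal/mol, and the lower value belongs to the trifluoromethyl member.

The methyl member has a reaction energy of -33.9 kcal/mol in free energy, the trifluoromethyl member one of -37.8 kcal/mol; the two differ by 3.9 kcal/mol, with the trifluoromethyl member the lower.

The difference, the trifluoromethyl member's reaction energy less the methyl member's, is what a formal exchange would cost or give: the trifluoromethyl member's reaction forwards together with the methyl member's backwards.

From electronic energy to free energy, +15.7 kcal/mol is the shift of the methyl member's reaction energy and +16.3 kcal/mol that of the trifluoromethyl member's; the difference between the two changes by 0.6 kcal/mol, from -4.5 kcal/mol to -3.9 kcal/mol.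

Within the class (299 counted pairs from 305 reactions), one reaction energy shifts by 16.8 kcal/mol and a pair's difference by 0.5 kcal/mol (median sizes); in eight pairs out of ten the difference changes by 1.1 kcal/mol at most; a lower member can be named in electronic energy in 191 pairs: in free energy the same member is lower in 175, the other in none, and the call is too close in 16; this pair is part of that count.

Given a further pair from this class, estimate the difference in free energy by the one in electronic energy; eight times out of ten the two lie within 1.1 kcal/mol; of the 191 ranked pairs the ranking survives in 175; one reaction energy alone shifts by 16.8 kcal/mol in the median, at least double the 0.5 kcal/mol of a difference; agreement between the two settings is counted; the accuracy of the harmonic treatment is a separate matter.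

Held against that rule, this pair's difference changes by 0.6 kcal/mol, within the rule's 1.1 kcal/mol; the trifluoromethyl member stays the lower member, in electronic energy and in free energy.

How often such an estimate holds was counted on some computed cases of the class; for further cases it may hold less often.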